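`C[CH:3]=[N+:8]=[N-:1].COC[C:5]#[N:9]`

Start with the ring of five reacting atoms: C3, N8 and N1 in one molecule, C5 and N9 in the other. You can read them off the reaction as drawn: `C[CH:3]=[N+:8]=[N-:1].COC[C:5]#[N:9]>>COC[C:5]1=[N:9][N:1]=[N:8][C@H:3]1C`. As drawn, from left to right, this step is a 1,3-dipolar cycloaddition of a diazo compound to a nitrile.

Now go through the left side with me. In `C[CH:3]=[N+:8]=[N-:1]`, C3 carries a methyl group and one hydrogen, and it is bonded to N8, the central nitrogen, which has the formal plus charge. N1 stands at the end of that chain with the formal minus charge. In `COC[C:5]#[N:9]`, you find the cyano group, with C5 triple-bonded to N9, and C5 also carries a methylene group bearing a methoxy group.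

Next, look at the right side, `COC[C:5]1=[N:9][N:1]=[N:8][C@H:3]1C`. The five atoms now make one ring, and you can walk round it from C3 to C5, then N9, N1, N8 and back to C3. C3-C5 is a new bond and N1-N9 is a new bond, so two bonds form. C3-N8 drops to a single bond. C5-N9 is drawn triple on the left and double on the right. The formal charges on N8 and N1 are gone as drawn. C3 keeps its methyl group and its hydrogen, and C5 keeps its side chain.

You need two conventions for the path. On energies: barriers are counted from the complex of the two partners; unless something else is named they are given in electronic energy, in the gas phase, at B3LYP-D3(BJ)/def2-SVP. On bonds: by bond order is meant the Wiberg bond order in the IAO basis.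

Keep your eyes on C3-C5 and N1-N9 as you walk along. 26% into the stretch of the path in which the bonds change, the electronic energy at B3LYP-D3(BJ)/def2-SVP in the gas phase stands at 15.1 kcal/mol above the complex of the two partners; C3-C5 is 2.20 Å long (bond order 0.24), N1-N9 is 2.47 Å long (0.14).

Where does the transition state lie? The transition state comes at 38% of the stretch of the path in which the bonds change. How high is the barrier there? The calculation gives a barrier of 17.0 kcal/mol in electronic energy above the complex of the two partners at B3LYP-D3(BJ)/def2-SVP in the gas phase. Beside it stands a barrier of 18.8 kcal/mol in electronic energy above the complex of the two partners at ωB97M-V/def2-TZVP//B3LYP-D3(BJ)/def2-SVP in the gas phase. How far have the two forming bonds come at that point? The two forming bonds have made 33% of their change in bond order at the transition state, on average: by that measure (under 40% early, over 60% late) it is early; where it lies on the way, in per cent of the stretch, is another measure. Along the path the bonds change in one stage.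

Turn once more to C3-C5 and N1-N9, the two new bonds. 74% into the stretch of the path in which the bonds change, the electronic energy at B3LYP-D3(BJ)/def2-SVP in the gas phase stands at 2.5 kcal/mol above the complex of the two partners; C3-C5 is 1.56 Å long (bond order 0.89), N1-N9 is 1.99 Å long (0.63). At 74% of that stretch the path is not yet at its end: the energy there lies 12.9 kcal/mol above the minimum at the product end of the path. The calculation assigns the step a reaction energy in electronic energy between the minima at the two ends of the path at B3LYP-D3(BJ)/def2-SVP in the gas phase that comes to -10.4 kcal/mol.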